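Trust nothing that cannot be read off the drawing, and start at the reactant end of the path, with both molecules as drawn: `C/[CH:1]=[N+:5](/C)[O-:9].CO/[CH:4]=[CH:8]/C#N>>CO[C@H:4]1[O:9][N:5](C)[C@@H:1](C)[C@@H:8]1C#N`. As drawn, from left to right, this step is a 1,3-dipolar cycloaddition of a nitrone to an alkene. Take the left-hand molecule atom by atom. C1 carries a methyl group and a double bond to N5; N5 carries a second methyl group, a formal positive charge and O9, and O9 holds the formal negative charge. In the other molecule C4 bears the methoxy group, C8 bears the cyano group, and C4 and C8 share a double bond. Now the right-hand side. The formal charges are gone, and a ring of five atoms closes through C4, O9, N5, C1 and C8. C1-C8 forms and O9-C4 forms; C1-N5 drops to a single bond and C8-C4 drops to a single bond. The methoxy group stays on C4, the cyano group on C8, and the two methyl groups on C1 and N5. The transition state on this path is endo, with the cyano group as the reference group.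

Two conventions come before any number deserves a hearing. Unless the sentence names something else, read every energy as electronic energy at B3LYP-D3(BJ)/def2-SVP in the gas phase and every barrier as measured from the complex of the two partners. The bond orders are of Wiberg's kind, in the IAO basis.

Where do C1-C8 and O9-C4 stand a stretch into the path? Once 26% of the stretch of the path in which the bonds change lies behind, the electronic energy at B3LYP-D3(BJ)/def2-SVP in the gas phase has come to 11.9 kcal/mol above the complex of the two partners; C1-C8 measures 2.47 Å (bond order 0.13), O9-C4 measures 2.21 Å (0.19).

Where does the transition state lie on the way to C1-C8 and O9-C4? The transition state comes at 49% of the stretch of the path in which the bonds change. How high is the transition state that joins C1, C8, O9 and C4? The calculation gives a barrier that comes to 16.6 kcal/mol in electronic energy above the complex of the two partners at B3LYP-D3(BJ)/def2-SVP in the gas phase. Set beside it stands a barrier that comes to 18.5 kcal/mol in electronic energy above the complex of the two partners at ωB97M-V/def2-TZVP//B3LYP-D3(BJ)/def2-SVP in the gas phase.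

Do C1-C8 and O9-C4 change one after the other, or side by side? Along the path C1-C8 and O9-C4 change together. Can that be pinned down for C1-C8 and for O9-C4 separately? C1-C8 has made half of its change by 56% of the stretch of the path in which the bonds change, and O9-C4 has made half of its change by 57% of that stretch.

What do C1-C8 and O9-C4 look like further along? Once 76% of the stretch of the path in which the bonds change lies behind, the electronic energy at B3LYP-D3(BJ)/def2-SVP in the gas phase has come to 5.6 kcal/mol above the complex of the two partners; C1-C8 measures 1.85 Å (bond order 0.73), O9-C4 measures 1.72 Å (0.70). From the point at 76% of that stretch the energy has 19.7 kcal/mol yet to fall to the minimum at the product end of the path. For the whole step the calculation gives a reaction energy that comes to -14.1 kcal/mol in electronic energy between the minima at the two ends of the path at B3LYP-D3(BJ)/def2-SVP in the gas phase.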